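How high is the barrier when the cyclohexyl radical meets the substrate? The reaction as drawn is `c1c([C@@H]2N(C)C(=O)[C:4](=[CH2:3])C2)ccc(Br)c1.C1C[CH:2]CCC1>>C1[C:4]([CH2:3][CH:2]2CCCCC2)C(N(C)[C@H]1c1ccc(Br)cc1)=O`.

As drawn, the step is an addition of a carbon radical to the methylene carbon of an alkene that bears a carbonyl group.

The substrate holds a five-membered ring that contains a nitrogen atom bearing a methyl group, a carbonyl group and a carbon bearing a bromophenyl group. C4 is a member of this ring, is bonded to the carbonyl carbon and carries the methylene carbon C3 through a double bond. In the cyclohexyl radical, C2 is the ring carbon with the unpaired electron, and it bears one hydrogen. Reading the two sides of the drawing, C3-C2 forms and C3-C4 becomes single. The product carries its radical centre on C4, next to the carbonyl carbon.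

How far apart are C3 and C2 in the transition structure, and how much has C3-C4 stretched there? The double bond of the substrate enters with C3-C4 of length 1.32 Å at the path's reactant end. The calculation places the two partners with C3-C2 measuring 2.34 Å at the transition state, beside C3-C4 at 1.35 Å at the saddle. The two single bonds appear as C3-C2 measuring 1.55 Å at the product end of the path and C3-C4 measuring 1.48 Å at the path's product end.

What remains is the energy. For the figures that come next, numbers mean gas-phase electronic energy, measured from the partners' complex. A neural network potential named OrbMol v2 provided energies and structures. The cyclohexyl radical and the substrate face a 4.8 kcal/mol barrier. And where does the step finish? Its energy balance is a reaction energy of -26.2 kcal/mol from one end of the path to the other. The start is one located arrangement of the partners, in one conformer, which need not be the lowest. The potential stands in for ωB97M-V/def2-TZVPD.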